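In the reaction `F[C@:6]1(CC2CC2)[N:7]=[N:2]1>>F[C:6]CC1CC1.[N:7]#[N:2]`, C6 bears a fluorine atom and a methylene group that leads on to a cyclopropyl ring, and it is bonded to both N7 and N2. The step drawn here, read from left to right, is a loss of dinitrogen from a diazirine to a carbene. The ring of the reactant has three atoms, one carbon and two nitrogens. N7 and N2 carry no substituent and are joined to each other by a double bond. The product side consists of two separate molecules. One is dinitrogen, `[N:7]#[N:2]`, in which a triple bond joins N7 and N2. The other is the carbene, `F[C:6]CC1CC1`, in which C6 has two neighbours, the fluorine atom and the methylene carbon. Absent from the product side are C6-N7 and C6-N2, the two bonds that break. No pair of atoms on the product side is newly bonded. The energies are electronic, in the gas phase; by reaction energy is meant the difference between the separate, relaxed molecules of the two sides; one set of geometries, optimised at B3LYP-D3(BJ)/def2-SVP, serves both levels. The reaction energy of this step is 11.5 kcal/mol at M06-2X/def2-TZVP, 8.5 kcal/mol at ωB97M-V/def2-TZVP: a shift of -3.0 kcal/mol. Over 107 counted steps of this class, the same change of level shifts the reaction energy by -2.6 kcal/mol in the median, by -2.9 kcal/mol to -1.8 kcal/mol in eight of ten; among those counted, this step lies under that span. As to a further step of the class, the reaction energy at ωB97M-V/def2-TZVP is estimated as the one at M06-2X/def2-TZVP less 2.6 kcal/mol; 0.8 kcal/mol is the margin, as far as that span reaches from the median; that margin is on the change of level alone. For this step the rule yields 11.5 kcal/mol less 2.6 kcal/mol, that is 8.9 kcal/mol; the value computed at ωB97M-V/def2-TZVP is 8.5 kcal/mol; the difference, 0.4 kcal/mol, is inside the margin; a step beyond the span's end nearer the median can still lie inside the margin, which is the span's longer side.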